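Which bonds have to be made and broken in `COC/[N:4]=[C:6](\C)[N-:8][N+:3]#[C:2]C>>COC[n:4]1[c:2](C)[n:3][n:8][c:6]1C`, and what does the calculation give for this step and for a further one of its class?

As drawn, from left to right, this step is a ring closure of an N-imidoyl nitrile imine to a 4H-1,2,4-triazole.

One bond has to be made, C2-N4, and no bond breaks. The reactant is an open chain, uncharged overall but drawn with two formal charges: N3 carries the plus charge and N8 the minus charge. Along this chain, C2 is triple-bonded to N3, N3 is singly bonded to N8, N8 is singly bonded to C6, and C6 is double-bonded to N4. C2 and C6 each carry a methyl group, and N4 carries the methoxymethyl group through its methylene carbon. The new bond joins N4, the imidoyl nitrogen, to C2, the carbon of the nitrile imine unit. The product is the triazole, a five-membered ring drawn with no formal charge, with methyl groups on two ring carbons and the methoxymethyl group on a ring nitrogen. Its ring runs from C2 through N3, N8 and C6 to N4, and C2-N4 closes it. With the ring's bonds drawn as localised, C2-N3 drops from a triple to a double bond, N8-C6 rises to a double bond and C6-N4 drops to a single bond.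

The two levels differ in how the energy is computed, not in the structures: the geometries are those of B3LYP-D3(BJ)/def2-SVP; reaction energies are differences between the reactant and the product, each at its lowest located minimum; the comparison is of electronic energies in the gas phase. This step's reaction energy reads -59.9 kcal/mol at M06-2X/def2-TZVP and -63.3 kcal/mol at ωB97M-V/def2-TZVP: the reaction energy shifts by -3.4 kcal/mol. In this class, with 33 steps counted, the shift has a median of -3.8 kcal/mol, eight of ten from -4.3 kcal/mol to -3.4 kcal/mol; this step is among those counted and lies at the upper end of that span. For a further step of this class, take 3.8 kcal/mol off the value at M06-2X/def2-TZVP, and the result estimates that step's reaction energy at ωB97M-V/def2-TZVP, usually to within 0.5 kcal/mol, that span's farthest reach from its median; what the margin covers is the shift's spread among the counted steps, not the error of either level. Applied to this step, the rule turns -59.9 kcal/mol into -63.7 kcal/mol (less 3.8 kcal/mol); at ωB97M-V/def2-TZVP the calculation gives -63.3 kcal/mol, 0.4 kcal/mol away, inside the margin.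

How often such an estimate holds was counted on some computed cases of the class; for further cases it may hold less often.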